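What the forecaster could see was the structures, the bonds that change, the level and the medium; it could see no number of the calculation. The reaction as drawn is `Fc1ccc([N:8]=[N+:2]=[N-:7])cc1.C[C:5]([N+](=O)[O-])=[CH2:4]>>C[C@:5]1([N+](=O)[O-])[N:8](c2ccc(F)cc2)[N:2]=[N:7][CH2:4]1`. As drawn, from left to right, this step is a 1,3-dipolar cycloaddition of an azide to an alkene. Partner A is `[N-:7]=[N+:2]=[N:8]c1ccc(F)cc1`, which bears N2, N7 and N8, and partner B is `[CH2:4]=[C:5](C)[N+](=O)[O-]`, which bears C4 and C5.

Which atoms are joined? N8 carries the fluorophenyl ring, N7 is the free end of the chain of three nitrogens, and N2 stands between them. C5 carries a methyl group and a nitro group, and C4 is the methylene end. Two bonds form, N8-C5 and N7-C4, and the product holds a five-membered ring. N8-N2 and C5-C4 each drop to a single bond.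

What would the new bonds look like at the saddle point? The forecaster reasoned that the nitro group would leave partner B poor in electrons. It expected the main interaction to run from the filled orbital of partner A into the empty orbital of partner B. The forecaster argued that the largest coefficients of these orbitals would sit on N7 and C4, but it was mistaken about N7, since the highest filled orbital of an azide is larger on the substituted nitrogen, here N8. It concluded that N7-C4 should be the shorter of the two new bonds at the saddle point. The forecaster thought that the methyl and nitro groups on C5 would keep N8-C5 longer still.

And the barrier? The forecaster expected the nitro group to lower it. It thought that the methyl group on C5 would raise it slightly, and it assumed that distorting both partners to bonding distance would work against the lowering.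

Where on the path should the saddle point lie? The forecaster reasoned that the forming bonds would still stand beyond their final lengths there and that the framework would be only partly distorted. It concluded that the saddle point would be early.

Now the calculation, beginning with the lengths. The optimised structure has N8-C5 measuring 2.20 Å at the transition state. The forecast of 2.50 Å for N8-C5 came out 0.30 Å too long. The second new bond appears as N7-C4 measuring 2.00 Å. The forecast of 2.05 Å for N7-C4 came out 0.05 Å too long, which counts as a hit. The path ends with N8-C5 measuring 1.44 Å at the product end of the path and N7-C4 measuring 1.47 Å.

The next question needs a measure: by bond order is meant the Wiberg bond order in the IAO basis, by charge the IAO charge, at B3LYP-D3(BJ)/def2-SVP. How far have the bonds come at the saddle point? Of the new bonds, the calculation shows N8-C5 with a bond order of 0.28 at the transition state and N7-C4 with a bond order of 0.45. N8-C5 has covered 28% of the way to its product bond order, and N7-C4 has covered 44% of the way to its product bond order. Among the bonds already present stand N8-N2 with a bond order of 1.40, C5-C4 with a bond order of 1.45 and N7-N2 with a bond order of 2.06. Along the path the bonds change in one stage. The two forming bonds have made 36% of their change in bond order on average at the transition state, with a synchronicity of 0.78 at the transition state. As to the place of the saddle point on the path, the blind forecast that the transition state would be early holds: the saddle point is early.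

Does charge pass from one partner to the other? The calculation has a net charge of 0.00 e on partner A at the transition state and a net charge of 0.00 e on partner B at the transition state. Atom by atom, the aryl-bearing nitrogen shows a charge of -0.25 e on N8 at the reactant end of the path beside a charge of -0.18 e on N8 at the transition state. The free end of the nitrogen chain shows a charge of -0.17 e on N7 at the reactant end of the path beside a charge of -0.14 e on N7 at the transition state.

What does it cost to reach this structure? Barriers are counted from the separated molecules; unless something else is named they are given in electronic energy, in the gas phase, at M06-2X/def2-TZVP//B3LYP-D3(BJ)/def2-SVP. One cost is 23.0 kcal/mol of electronic energy to distort partner A into its transition-state shape at B3LYP-D3(BJ)/def2-SVP in the gas phase. The other is 9.0 kcal/mol of electronic energy to distort partner B into its transition-state shape at B3LYP-D3(BJ)/def2-SVP in the gas phase. Facing them stands an electronic interaction energy of -21.4 kcal/mol between the two distorted partners at the transition state at B3LYP-D3(BJ)/def2-SVP in the gas phase. The step as a whole comes with a -25.9 kcal/mol reaction energy in electronic energy between the separate, relaxed molecules of the two sides at M06-2X/def2-TZVP//B3LYP-D3(BJ)/def2-SVP in the gas phase. The climb appears in the calculation as a barrier in electronic energy above the separated molecules at B3LYP-D3(BJ)/def2-SVP in the gas phase that comes to 10.5 kcal/mol. Then comes a barrier in electronic energy above the separated molecules at M06-2X/def2-TZVP//B3LYP-D3(BJ)/def2-SVP in the gas phase that comes to 19.6 kcal/mol. The blind forecast of 18.5 kcal/mol for the barrier in electronic energy above the separated molecules at M06-2X/def2-TZVP//B3LYP-D3(BJ)/def2-SVP in the gas phase came out 1.1 kcal/mol too low, which counts as a hit.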